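The methoxy member is `CO[C:8](C)=[C:6]=O.FC(F)[CH:1]=[O:5]>>CO[C@@:8]1(C)[C:6](=O)[O:5][C@@H:1]1C(F)F`, and the isopropyl member is `CC(C)[C:8](C)=[C:6]=O.FC(F)[CH:1]=[O:5]>>CC(C)[C@:8]1(C)[C:6](=O)[O:5][C@H:1]1C(F)F`. The pair shown is made of two reactions of a single class: each time, from left to right as drawn, a [2+2] cycloaddition of a ketene with a carbonyl compound to a beta-lactone.

The single change between the two structures lies on C8: the methoxy group of the methoxy member is an isopropyl group in the isopropyl member. On the left-hand side of each reaction stand two molecules. One is a ketene, in which C8 is doubly bonded to C6, C6 is doubly bonded to its oxygen, and C8 carries a methyl group beside the group that varies. The other, common to both members, is an aldehyde, with C1 doubly bonded to O5 and carrying a hydrogen and a difluoromethyl group. On the right-hand side stands one molecule, a beta-lactone with a four-membered ring. Its ring atoms are C8, C6, O5 and C1. In both members the right-hand side has two bonds that the left-hand side lacks: C8-C1 forms, and C6-O5 forms. In both members C8-C6 drops to a single bond, and C1-O5 drops to a single bond. The varied group sits directly on C8, an atom whose bonds change, on both sides: on the right-hand side C8 is a ring carbon bonded to C1 and C6. The methoxy group is attached to C8 through its oxygen, the isopropyl group through its branching carbon.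

Gas phase and electronic energy are common to the four reaction energies; lower means more negative or less positive, and a lower member is named only where the two differ by more than 1.0 kcal/mol; either member's reaction energy is a difference between the separate, relaxed molecules of the two sides: right-hand side less left-hand side; the same structures, those optimised at B3LYP-D3(BJ)/def2-SVP, are used at both levels. At M06-2X/def2-TZVP, -45.9 kcal/mol is computed as the reaction energy of the methoxy member, -39.2 kcal/mol as that of the isopropyl member: a difference of 6.7 kcal/mol, and the methoxy member lies lower. At ωB97M-V/def2-TZVP the methoxy member shows a reaction energy of -47.6 kcal/mol, the isopropyl member one of -40.9 kcal/mol; the difference comes to 6.7 kcal/mol, and the lower value belongs to the methoxy member. Run the isopropyl member's reaction forwards and the methoxy member's backwards, on paper: the energy of that exchange is the isopropyl member's reaction energy less the methoxy member's. Putting ωB97M-V/def2-TZVP in place of M06-2X/def2-TZVP shifts the methoxy member's reaction energy by -1.7 kcal/mol and the isopropyl member's by -1.7 kcal/mol: the difference stays at +6.7 kcal/mol, the same to the tenth. The count for this class covers 461 pairs built from 357 reactions: by size, reaction energies shift by 1.6 kcal/mol in the median and differences change by 0.3 kcal/mol; eight in ten differences change by no more than 0.5 kcal/mol; a lower member is named at M06-2X/def2-TZVP in 388 pairs; at ωB97M-V/def2-TZVP that member stays lower in 384, gives way in none, and the call is too close in 4; this pair was itself counted for the class. For a pair of the class that was not counted, the difference at ωB97M-V/def2-TZVP can be put equal to the one at M06-2X/def2-TZVP, a rule that is off by 0.5 kcal/mol or less eight times out of ten; the lower member stays the lower in 384 of 388 pairs that can be ranked; for a single reaction energy the median shift is 1.6 kcal/mol: at least twice a difference's 0.3 kcal/mol; the counts compare one setting with the other and give no verdict on either level. The rule holds exactly here: the difference is the same to the tenth at both settings; the ranking is the same both times: the methoxy member lies lower at M06-2X/def2-TZVP and at ωB97M-V/def2-TZVP.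

How often such an estimate holds was counted on some computed cases of the class; for further cases it may hold less often.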